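What has to be made and broken in `Fc1ccc[c:4]([S@@+:9]([CH2-:2])[CH2:6][CH3:7])c1>>Fc1ccc[c:4]([S:9][CH3:2])c1.[CH2:6]=[CH2:7]`?

H7-C2 has to form, while H7-C7 and C6-S9 have to break. On the left stands one molecule, `[CH2-][S@@+](CC)c1cccc(F)c1`, and on the right stand two, the sulfide `CSc1cccc(F)c1` and the alkene `C=C`. As drawn, from left to right, this step is an alpha',beta elimination of a free sulfonium ylide over five centres, the ylide carbon taking the beta hydrogen, giving an alkene and a sulfide.

Take the left side atom by atom. S9 bears a formal positive charge and C2, a methylene carbon, bears a formal negative charge, within one neutral molecule. S9 is a stereocentre as drawn. C6 and C7 make up the ethyl group: C6 is the methylene carbon bonded to S9, and C7 is the methyl carbon, with H7 as one of its three hydrogens. The aryl group on S9 is attached through C4 and bears a fluorine meta to C4.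

On the right, C2 carries three hydrogens, the former H7 among them, and is the methyl carbon of the sulfide. With C6-S9 lost, S9 is a neutral sulfur, C2 is neutral too, and the stereocentre is gone. C7-C6 rises to a double bond, and these two carbons make up the alkene, a separate molecule with two hydrogens on each carbon.

In this class one molecule becomes two; both reaction energies are differences between the separate, relaxed molecules of the two sides, product side less reactant side; everything here is at B3LYP-D3(BJ)/def2-SVP in the gas phase, the geometries and harmonic frequencies too; 298.15 K, every species an ideal gas at 1 atm; the entropy term means minus the temperature times the entropy of the product side less that of the reactant side, so lost entropy shows as a plus. A correction of -12.2 kcal/mol leads from this step's reaction energy of -29.9 kcal/mol in electronic energy to -42.1 kcal/mol in free energy. The entropy term, taken alone, is -11.1 kcal/mol: parting one molecule into two turns vibration into translation and rotation; beside the entropy term stands -1.1 kcal/mol of zero-point energy and thermal enthalpy. For the 8,900 computed steps of whatever class in which one molecule becomes two, the largest with 27 non-hydrogen atoms, the median of the corrections is -15.2 kcal/mol and four in five fall between -17.1 kcal/mol and -13.4 kcal/mol; where no class is known, the rule by the count of molecules serves: take 15.2 kcal/mol off the electronic reaction energy and keep a margin of 1.9 kcal/mol. That margin comes from the steps counted, most of which lose a small molecule, and does not hold for every class: many steps that split a molecule take off about 18 kcal/mol. Among 62 counted steps of this class the median correction is -13.0 kcal/mol; -13.9 kcal/mol to -12.0 kcal/mol holds four in five; the step told here stands inside that range. With the class known, take 13.0 kcal/mol off a further step's electronic reaction energy to get the one in free energy, with a margin of 1.0 kcal/mol (that range's widest reach from the median: at least four in five of the counted corrections are inside that margin); it is the correction's spread that the margin measures: how accurate the reaction energy is at this level is another matter. For this step the count of molecules alone leads to -45.1 kcal/mol, the calculation to -42.1 kcal/mol: a gap of 3.0 kcal/mol, outside the count's margin of 1.9 kcal/mol. The class's rule on this step: -29.9 kcal/mol less 13.0 kcal/mol gives -42.9 kcal/mol, which lies 0.8 kcal/mol from the computed -42.1 kcal/mol, inside the class's margin of 1.0 kcal/mol; the nearer estimate is the class's.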